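`O=[C:8]([CH:2]=[N+:7]=[N-:1])[CH2:6]CF`

Let's begin with the groups around the reacting atoms. C8 is a carbonyl carbon with two carbon neighbours. One is C2, which holds a single hydrogen and the diazo unit, with N7 bonded to C2 and N1 at the end. N7 carries the formal positive charge and N1 the formal negative one. The other neighbour is C6, a methylene carbon whose next carbon bears the fluorine.

Here is the reaction as drawn: `O=[C:8]([CH:2]=[N+:7]=[N-:1])[CH2:6]CF>>[N:1]#[N:7].O=[C:8]=[CH:2][CH2:6]CF`. What must change? C6-C2 forms, while C6-C8 breaks and C2-N7 breaks. C8-C2 rises to a double bond, and N7-N1 rises to a triple bond. So C6 changes its partner from C8 to C2, and N7 leaves with N1 as dinitrogen. On the right, C8 has double bonds to oxygen and to C2, and the carbon bearing the fluorine keeps its bonds as drawn.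

The step drawn here, read from left to right, is a Wolff rearrangement.

The saddle point and the minima on both sides were optimised at B3LYP-D3(BJ)/def2-SVP. Every other level you will meet here is a single point on those geometries. So you have two questions. How high is this saddle point, and how far does the number differ from level to level?

One convention comes next: what follows is electronic energy at B3LYP-D3(BJ)/def2-SVP in the gas phase wherever nothing else is named, with each barrier counted from the reactant at its lowest located minimum. The calculation gives a 44.6 kcal/mol barrier in electronic energy above the reactant at its lowest located minimum at B3LYP-D3(BJ)/def2-SVP in the gas phase. And the step as a whole? It comes with a reaction energy of -21.6 kcal/mol in electronic energy between the separate, relaxed molecules of the two sides at B3LYP-D3(BJ)/def2-SVP in the gas phase.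

Now take the level nearest in name, B3LYP/def2-SVP. Here you meet a 44.3 kcal/mol barrier in electronic energy above the reactant at its lowest located minimum at B3LYP/def2-SVP//B3LYP-D3(BJ)/def2-SVP in the gas phase. The two sides of the reaction stand at a reaction energy of -24.7 kcal/mol in electronic energy between the separate, relaxed molecules of the two sides at B3LYP/def2-SVP//B3LYP-D3(BJ)/def2-SVP in the gas phase. Going from B3LYP-D3(BJ)/def2-SVP to B3LYP/def2-SVP//B3LYP-D3(BJ)/def2-SVP, in electronic energy in the gas phase, moves the barrier, counted from the reactant at its lowest located minimum, by 0.3 kcal/mol, which counts as about the same.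

Next comes PBE0-D3(BJ)/def2-TZVP. What does the single point say about the saddle point? It yields a 42.9 kcal/mol barrier in electronic energy above the reactant at its lowest located minimum at PBE0-D3(BJ)/def2-TZVP//B3LYP-D3(BJ)/def2-SVP in the gas phase. For the step as a whole you get a reaction energy of -24.1 kcal/mol in electronic energy between the separate, relaxed molecules of the two sides at PBE0-D3(BJ)/def2-TZVP//B3LYP-D3(BJ)/def2-SVP in the gas phase. Going from B3LYP-D3(BJ)/def2-SVP to PBE0-D3(BJ)/def2-TZVP//B3LYP-D3(BJ)/def2-SVP, in electronic energy in the gas phase, lowers the barrier, counted from the reactant at its lowest located minimum, by 1.7 kcal/mol.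

One level is left. How high is the saddle point this time? The answer is a 37.3 kcal/mol barrier in electronic energy above the reactant at its lowest located minimum at M06-2X/def2-TZVP//B3LYP-D3(BJ)/def2-SVP in the gas phase. The step as a whole comes out with a reaction energy of -32.2 kcal/mol in electronic energy between the separate, relaxed molecules of the two sides at M06-2X/def2-TZVP//B3LYP-D3(BJ)/def2-SVP in the gas phase. Going from B3LYP-D3(BJ)/def2-SVP to M06-2X/def2-TZVP//B3LYP-D3(BJ)/def2-SVP, in electronic energy in the gas phase, lowers the barrier, counted from the reactant at its lowest located minimum, by 7.3 kcal/mol.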